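What happens to the bonds in the step `Cl[Si:8]Cl.Clc1ccccc1[SiH3:5]>>Clc1ccccc1[SiH2:5][SiH:8](Cl)Cl`, and how high is its barrier? Si8-Si5 and Si8-H5 have to form, and Si5-H5 has to break. The step drawn here, read from left to right, is an insertion of a silylene into the Si-H bond of a hydrosilane. Partner A is `Cl[Si:8]Cl`, which bears Si8, and partner B is `[SiH3:5]c1ccccc1Cl`, which bears H5 and Si5. Si8 is bonded to two chlorine atoms alone. Si5 carries H5, two further hydrogens and a benzene ring, and the ring has a chlorine atom on the carbon next to the one that bears Si5. The drawn product has Si8 bonded to Si5, the former H5 and both chlorine atoms, while Si5 keeps its ring and its two other hydrogens. Two silicon atoms have to join, and H5 has to change its silicon in the same step. Three questions stand open: how long are the three bonds at the saddle point, how far has each one come, and what does the passage cost?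

The optimised saddle point has lengths of 2.41 Å for Si8-Si5 and 1.68 Å for Si8-H5 and 1.76 Å for Si5-H5 at the transition state. The two ends of the path give the scale, with an Si5-H5 distance of 1.49 Å at the reactant end of the path, an Si8-H5 distance of 1.48 Å at the product end of the path and an Si8-Si5 distance of 2.35 Å.

How far has each bond come in terms of bonding? Here, bond orders are Wiberg bond orders in the IAO basis and charges are IAO charges, at B3LYP-D3(BJ)/def2-SVP. The saddle point carries a bond order of 0.62 for Si8-Si5 at the transition state, a bond order of 0.60 for Si8-H5 and a bond order of 0.32 for Si5-H5. At the transition state, Si5-H5 and Si8-H5 are about equally far along. On average the three forming and breaking bonds stand at 67% of their change in bond order at the transition state, and this is a late transition state.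

Which way do electrons move between the partners? The orbitals offer two routes. The gap from the HOMO of partner A to the LUMO of partner B at B3LYP-D3(BJ)/def2-SVP, 6.5 eV, is larger than the gap from the HOMO of partner B to the LUMO of partner A at B3LYP-D3(BJ)/def2-SVP, 4.0 eV. The calculation places 0.49 e on Si8 at the reactant end of the path and 0.43 e on Si8 at the transition state. Si5 in turn has 0.61 e on Si5 at the reactant end of the path and 0.67 e on Si5 at the transition state.

What does it cost to bring the partners into this shape? Energies come next, and unless something else is named, an energy here is an electronic energy at ωB97M-V/def2-TZVP on geometries from B3LYP-D3(BJ)/def2-SVP in the gas phase and a barrier is counted from the separated molecules. The electronic distortion energy of partner B at B3LYP-D3(BJ)/def2-SVP in the gas phase, 28.1 kcal/mol, is larger than that of partner A, 0.8 kcal/mol. The 0.8 kcal/mol of electronic energy to distort partner A, the 28.1 kcal/mol of electronic energy to distort partner B and the electronic interaction energy of -12.8 kcal/mol between them add up to the barrier of 16.1 kcal/mol in electronic energy above the separated molecules at B3LYP-D3(BJ)/def2-SVP in the gas phase.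

Then the barrier itself: how high is it across the methods tried? On the geometries optimised at B3LYP-D3(BJ)/def2-SVP, the saddle point's and those of the minima on both sides, the barrier in electronic energy above the separated molecules in the gas phase comes to 16.1 kcal/mol at B3LYP-D3(BJ)/def2-SVP, 18.2 kcal/mol at M06-2X/6-31G(d), 16.3 kcal/mol at ωB97X-D/6-311+G(d,p), 15.9 kcal/mol at ωB97X-D/def2-TZVP and 16.8 kcal/mol at ωB97M-V/def2-TZVP. Does a continuum medium move it? At B3LYP-D3(BJ)/def2-SVP, in electronic energy, the SMD (solvation model based on density) continuum model of acetonitrile in place of the gas phase moves the barrier, counted from the separated molecules, by 0.1 kcal/mol: the two values count as about the same. Where does the step end? It ends with a reaction energy of -33.3 kcal/mol in electronic energy between the separate, relaxed molecules of the two sides at ωB97M-V/def2-TZVP//B3LYP-D3(BJ)/def2-SVP in the gas phase.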